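`NN=[N+:9]=[CH-:8].[H]/N=[CH:7]/C`

Question: for the insertion of the carbon C8 of `[CH-:8]=[N+:9]=NN` into the C7-H7 bond of `[H]/N=[CH:7]/C`, how high is the barrier at each of the levels applied to the same set of optimised structures?

At the saddle point the reacting atoms C7, C8 and H7 form a ring of three atoms. The whole step is `NN=[N+:9]=[CH-:8].[H]/N=[CH:7]/C>>[H]/N=[C:7](/C)[CH2:8]/[N:9]=N/N`. In the drawn reactants C8 carries a formal negative charge and one hydrogen, and it is joined by a double bond to the positively charged N9, which continues to a further nitrogen and an amino group. The other molecule is an imine in which C7 bears a methyl group, the imine nitrogen and H7. In the product `[H]/N=[C:7](/C)[CH2:8]/[N:9]=N/N` the atom C8 sits between C7 and N9 and holds H7. Reading reactants against product, C8-C7 forms, C8-H7 forms, and C7-H7 breaks. The bond C8-N9 drops to a single bond, and both formal charges are gone in the drawn product.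

The saddle point and the minima on both sides of it were optimised at B3LYP-D3(BJ)/def2-SVP in the gas phase; every other level enters as a single point on those structures. What is open is how high the climb to the three-membered arrangement is, what each further level makes of it, and what the dispersion term contributes.

The convention comes before any energy: the level is B3LYP-D3(BJ)/def2-SVP in the gas phase and the energies are given in electronic energy, unless something else is named; a barrier is counted from the separated molecules.

For the insertion, the barrier in electronic energy above the separated molecules in the gas phase, always with the saddle point and the minima on both sides as optimised at B3LYP-D3(BJ)/def2-SVP, comes to 14.1 kcal/mol at B3LYP-D3(BJ)/def2-SVP, 18.3 kcal/mol at B3LYP/def2-SVP, 22.7 kcal/mol at M06-2X/def2-TZVP and 21.5 kcal/mol at ωB97M-V/def2-TZVP.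

On the dispersion term: at B3LYP-D3(BJ)/def2-SVP, in electronic energy, the D3(BJ) dispersion term lowers the barrier, counted from the separated molecules, by 4.1 kcal/mol.

Next come the two levels with the triple-zeta basis set, each set against the level of the geometry. For the one, going from B3LYP-D3(BJ)/def2-SVP to M06-2X/def2-TZVP//B3LYP-D3(BJ)/def2-SVP, in electronic energy in the gas phase, raises the barrier, counted from the separated molecules, by 8.5 kcal/mol.

For the other, going from B3LYP-D3(BJ)/def2-SVP to ωB97M-V/def2-TZVP//B3LYP-D3(BJ)/def2-SVP, in electronic energy in the gas phase, raises the barrier, counted from the separated molecules, by 7.4 kcal/mol.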